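Start with the groups in `C1COC([C@@H:6]2O[CH2:1][CH:3]=[CH:4]2)O1>>C1COC([c:6]2o[cH:1][cH:3][cH:4]2)O1.[H][H]`. C6 carries H6 and a dioxolane ring, joined through that ring's acetal carbon, which holds two oxygens and one hydrogen of its own. C6 is also bonded to the oxygen of the other ring and to C4, so it has four different neighbours and is drawn as a stereocentre. C1 is the other carbon bonded to that ring oxygen. It is a methylene carbon: H1, one further hydrogen, and no substituent. Its carbon neighbour is C3. C3 and C4 are the two alkene carbons, each with one hydrogen and nothing else. So the dioxolane ring stands on C6 alone, and the ring oxygen stands next to both carbons that give up a hydrogen.

The reactant is a dihydrofuran: a ring of five atoms, one oxygen and four carbons, with one carbon-carbon double bond. The products are a furan that carries the same dioxolane ring, and dihydrogen.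

As drawn, from left to right, this step is a loss of dihydrogen from a five-membered ring (a 1,4-elimination across the ring).

Going from left to right, the bookkeeping at the hydrogens is short. H6-C6 breaks. C1-H1 breaks. H6-H1 forms. Each of these changes involves H6 or H1. The ring carbons then account for the rest of the change. C6-C4 rises to a double bond, C3-C1 rises to a double bond, and C4-C3 drops to a single bond. The one double bond of the reactant ring is thus replaced by two in the ring as drawn in the product, with C3 and C4 now joined by a single bond.

The ring oxygen keeps its bonds to C1 and C6, so the ring stays closed. The dioxolane ring keeps all of its bonds, and its link to C6 is a single bond on both sides of the arrow. C1 keeps its further hydrogen and ends up with one. C6 ends up with none, bonded to the acetal carbon, the ring oxygen and C4, and the drawn stereocentre is gone.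

How far a bond has come means the share that it has made of its change in Wiberg bond order between the path's two ends; energies are electronic, at B3LYP-D3(BJ)/def2-SVP, in the gas phase, counted from the minimum at the reactant end of the path. 53.5 kcal/mol is the barrier, +12.8 kcal/mol the reaction energy. The saddle point in numbers: H6-H1 1.05 Å (bond order 0.42), H6-C6 1.51 Å (bond order 0.45) and C1-H1 1.51 Å (bond order 0.46). There the three forming and breaking bonds have come 48% of their way on the mean; in its class, 128 steps computed alike, the median is 47% and eight of ten lie between 45% and 55%: this step lies inside that span. These steps split at their median reaction energy, +10.1 kcal/mol: the less uphill half has its saddle points at a median of 45%, the other half at 48%: in this class the bonds have come less far at the saddle points of the less uphill steps; this step is of the more uphill half. Its class beside two others computed alike, in the order of their median reaction energies; each gives that median and the median of how far the bonds have come at the saddle points: 258 steps of the kind a 1,3-dipolar cycloaddition of an azomethine ylide to an alkene: -43.0 kcal/mol, 27%; 54 steps of the kind a ring closure of an alpha-diazoimine to a 1,2,3-triazole: -22.4 kcal/mol, 20%; this step's own class, 128 steps: +10.1 kcal/mol, 47%. Within 8 points of the median of this step's class: there lie eight of ten or more of its steps, and so much a next step of the class has to allow for; less far the less uphill that next step is.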